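Look at what sits on the reacting atoms in `O=c1o[cH:4][cH:8][cH:3][cH:2]1.O=C[C:6](F)=[CH2:5]>>O=C[C@@:6]1(F)[C@@H:4]2OC(=O)[C@@H:2]([CH:3]=[CH:8]2)[CH2:5]1`. C4 carries the ring oxygen, C2 stands next to the ring carbonyl carbon, C6 bears a fluorine and the aldehyde group, and C5 is a methylene end. The step drawn here, read from left to right, is a Diels-Alder reaction of a 2-pyrone with an alkene. What must change? Two bonds form, C2-C5 and C4-C6. C5-C6 drops to a single bond, C2-C3 and C8-C4 drop to single bonds, and C3-C8 rises to a double bond.

What would you say from the structures alone? The forecaster reasoned that the ring would be reluctant to give up its delocalization, and that this would make the barrier higher than for a simple open-chain diene. The forecaster thought the aldehyde group on C6 would speed up the step. The forecaster expected a clearly downhill reaction, muted by the lost delocalization and by the new bicyclic bridge.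

How high is the climb, then? One convention first: unless something else is named, barriers are counted from the separated molecules and given in electronic energy, in the gas phase, at ωB97M-V/def2-TZVP//B3LYP-D3(BJ)/def2-SVP. The calculation gives a barrier of 19.1 kcal/mol at ωB97M-V/def2-TZVP//B3LYP-D3(BJ)/def2-SVP in the gas phase, in electronic energy, above the separated molecules. The blind forecast of 23.0 kcal/mol for the barrier in electronic energy above the separated molecules at ωB97M-V/def2-TZVP//B3LYP-D3(BJ)/def2-SVP in the gas phase came out 3.9 kcal/mol too high.

Is that the only number for this saddle point? You can move from one kind of energy to the next. Zero-point energy brings a barrier of 20.3 kcal/mol at ωB97M-V/def2-TZVP//B3LYP-D3(BJ)/def2-SVP in the gas phase, in electronic energy with zero-point energy, above the separated molecules. The enthalpy of activation is the enthalpy of the saddle point minus the enthalpy of the separated molecules at a given temperature. Enthalpy itself comes to a barrier of 19.7 kcal/mol at ωB97M-V/def2-TZVP//B3LYP-D3(BJ)/def2-SVP in the gas phase, in enthalpy, above the separated molecules. In free energy you find a barrier of 33.5 kcal/mol at ωB97M-V/def2-TZVP//B3LYP-D3(BJ)/def2-SVP in the gas phase, in free energy (harmonic, 1 atm), above the separated molecules. Low modes after Grimme put it at a barrier of 33.9 kcal/mol at ωB97M-V/def2-TZVP//B3LYP-D3(BJ)/def2-SVP in the gas phase, in free energy (low modes after Grimme, 1 atm), above the separated molecules. A change of standard state leads to a barrier of 31.6 kcal/mol at ωB97M-V/def2-TZVP//B3LYP-D3(BJ)/def2-SVP in the gas phase, in free energy (harmonic, 1 M), above the separated molecules. Both choices at once yield a barrier of 32.0 kcal/mol at ωB97M-V/def2-TZVP//B3LYP-D3(BJ)/def2-SVP in the gas phase, in free energy (low modes after Grimme, 1 M), above the separated molecules.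

Now hold the geometries still and change the level. With the saddle point and the minima on both sides kept as optimised at B3LYP-D3(BJ)/def2-SVP, the barrier in electronic energy above the separated molecules in the gas phase comes to 13.9 kcal/mol at B3LYP-D3(BJ)/def2-SVP, 13.6 kcal/mol at B3LYP-D3(BJ)/6-31G(d), 16.1 kcal/mol at M06-2X/6-311+G(d,p) and 19.1 kcal/mol at ωB97M-V/def2-TZVP. How does each compare with the geometry's own level? Set against B3LYP-D3(BJ)/def2-SVP, B3LYP-D3(BJ)/6-31G(d)//B3LYP-D3(BJ)/def2-SVP moves the barrier, counted from the separated molecules, by 0.3 kcal/mol: the two values count as about the same; both barriers are in electronic energy in the gas phase. And the other comparison? Set against B3LYP-D3(BJ)/def2-SVP, M06-2X/6-311+G(d,p)//B3LYP-D3(BJ)/def2-SVP raises the barrier, counted from the separated molecules, by 2.2 kcal/mol; both barriers are in electronic energy in the gas phase.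

Where does the step lead? The two sides show a reaction energy of -28.7 kcal/mol at ωB97M-V/def2-TZVP//B3LYP-D3(BJ)/def2-SVP in the gas phase, in electronic energy, between the separate, relaxed molecules of the two sides. The ends of the path show a reaction energy of -23.1 kcal/mol at ωB97M-V/def2-TZVP//B3LYP-D3(BJ)/def2-SVP in the gas phase, in electronic energy, between the minima at the two ends of the path. The geometry's own level shows a reaction energy of -15.2 kcal/mol at B3LYP-D3(BJ)/def2-SVP in the gas phase, in electronic energy, between the minima at the two ends of the path. The blind forecast of -17.0 kcal/mol for the reaction energy in electronic energy between the separate, relaxed molecules of the two sides at ωB97M-V/def2-TZVP//B3LYP-D3(BJ)/def2-SVP in the gas phase came out 11.7 kcal/mol too high.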